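`c1(nc2n(cnc2c(Nc2ccc(O)cc2)n1)C1CCCCC1)[NH:7][C@@H:3]1[CH2:4][CH2:2][C@@H:6]([NH2:1])[CH2:8][CH2:5]1`

A purine core, a fused pair of rings, holds three other rings through its outer atoms: a cyclohexyl ring bonded directly to a nitrogen of the five-membered part, a phenol ring attached through an amine nitrogen, and an aminocyclohexyl ring attached through the amine nitrogen N7. The molecule is drawn as `c1(nc2n(cnc2c(Nc2ccc(O)cc2)n1)C1CCCCC1)[NH:7][C@@H:3]1[CH2:4][CH2:2][C@@H:6]([NH2:1])[CH2:8][CH2:5]1`. OrbMol v2 (a neural network potential) gave both energies and geometries. The moving part is the cyclohexane ring C6-C8-C5-C3-C4-C2, which bears N7 on C3 and the primary amino nitrogen N1 on C6, directly across the ring from C3. The ring atoms C8, C5, C4 and C2 are methylene carbons, and the purine with its attached rings hangs from N7 outside the moving part. What happens here is a cyclohexane ring moving out of its chair. The drawing leaves several questions open. Which shape does the ring take at each minimum? Do N1 and N7 stand axial or equatorial in the chair? How far does the ring pucker along the path, and what is the barrier? From the chair the ring moves to a twist-boat. In the chair, N1 on C6 is equatorial and N7 on C3 is equatorial. In the chair the total pucker of the ring is 0.58 Å, at the transition state 0.60 Å, in the twist-boat 0.76 Å. The zero is the first minimum, in gas-phase electronic energy, save where noted. The path from the chair demands a climb of 11.0 kcal/mol in electronic energy to the saddle point, with 12.0 kcal/mol as the free energy of activation at 298 K (low modes after Grimme). The path started from a single initial conformer. The second minimum sits 6.0 kcal/mol above the first in electronic energy. The free energy of the step at 298 K comes to 6.7 kcal/mol. The potential imitates ωB97M-V/def2-TZVPD. The twist-boat faces a return barrier of 5.0 kcal/mol in electronic energy. This is the first leg of a ring inversion; the way on to the other chair was not computed.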